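Question: how far along its path does the saddle point of this step lie, how does that go with the reaction energy, and does the step go with its class?

At the reactant end of the path, before any bond has started to change, there is one molecule: a pyridine with two groups on neighbouring ring carbons, an azide group on one and a furan ring on the other. The step as drawn, with its reacting atoms labelled, is `c1coc(-c2ccc[n:4][c:5]2[N:8]=[N+:6]=[N-:9])c1>>c1coc(-c2ccc[n:4]3[n:9][n:6][n:8][c:5]23)c1`. The step drawn here, read from left to right, is an azide-tetrazole ring closure.

In the reactant the pyridine nitrogen is N4. It carries no substituent and has two ring neighbours, one of them C5. C5 stands in the pyridine ring between N4 and the carbon that bears the furan ring, and it carries the azide group. The azide group is a chain of three nitrogens. N8 is bonded to C5, N6 stands in the middle with a formal positive charge, and N9 is the end of the chain with a formal negative charge. The furan ring is attached through the furan carbon next to its oxygen, and so it sits on the ring neighbour of C5. The three remaining pyridine carbons bear hydrogen and nothing else.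

The step takes place within this one molecule, and no atom enters or leaves. One bond forms, N4-N9, and none breaks. The chain N4, C5, N8, N6, N9 closes on itself, so the product has a five-membered ring of four nitrogens and one carbon. This ring shares N4 and C5 with the six-membered ring of the former pyridine. C5-N8, a single bond as drawn in the reactant, gains double-bond character. N6-N9 is drawn as a double bond in the azide group and as a ring bond in the product. The formal charges of the reactant are gone from the drawn product. No bond of the furan ring is among those that change, and in the product this ring stands on the same carbon as before, next to C5.

Energies are electronic, at B3LYP-D3(BJ)/def2-SVP in the gas phase, counted from the minimum at the reactant end of the path; how far a bond has come means the share made of its change in Wiberg bond order between the path's two ends. 18.7 kcal/mol up to the saddle point, -1.7 kcal/mol from end to end of the path. The saddle point in numbers: N4-N9 2.03 Å (bond order 0.41). The forming bond has come 33% of its way at the saddle point; the 382 steps of its class computed alike show a median of 36%, eight of ten between 23% and 39%: this step lies inside that span. Up to a reaction energy of +0.9 kcal/mol, their median, these steps make up the half with the lower reaction energies, with saddle points at a median of 25%; the other half at 38%: in this class the bonds have come less far at the saddle points of the steps with the lower reaction energies; this step is of the half with the lower reaction energies. Over 87 classes computed alike the classes' saddle points lie at a median of 27% in the most downhill third of the classes, by their median reaction energies (-107.9 kcal/mol to -31.5 kcal/mol), of 39% in the middle third and of 51% in the third at the uphill end (-9.5 kcal/mol to +39.7 kcal/mol); this step's class, at +0.9 kcal/mol, stands in the last third; for related steps textbooks know this direction, the more downhill the earlier the saddle point, as the Hammond postulate. At the more reliable ωB97M-V/def2-TZVP the median reaction energy for this step's class would be about -5 kcal/mol in place of +0.9 kcal/mol, so over half of the steps counted for it are downhill, not uphill.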